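`C[N:6]([C:3](c1cccc(C#N)c1)=[O:5])[SiH:1](C)C`

Si1-O5 has to be made and Si1-N6 has to be broken in the reaction as drawn: `C[N:6]([C:3](c1cccc(C#N)c1)=[O:5])[SiH:1](C)C>>C/[N:6]=[C:3](\c1cccc(C#N)c1)[O:5][SiH:1](C)C`. The step drawn here, read from left to right, is a 1,3-shift of a silyl group from nitrogen to oxygen.

On the left stands `C[N:6]([C:3](=[O:5])c1cccc(C#N)c1)[SiH:1](C)C`, a neutral silyl amide derived from a cyanobenzoic acid. N6 is a nitrogen with three partners: a methyl group, the carbonyl carbon C3 and the silicon Si1. O5 is doubly bonded to C3 and has no other partner. Beside N6, Si1 bears a hydrogen and two methyl groups, and these make up a dimethylsilyl group. Beside N6 and O5, C3 carries a benzene ring, and that ring has a cyano group meta to C3. The one hydrogen among the reacting atoms stands on Si1; N6, C3 and O5 bear none.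

On the right stands `C/[N:6]=[C:3](/[O:5][SiH:1](C)C)c1cccc(C#N)c1`, a neutral silyl imidate and an isomer of the amide. Si1-O5 forms. Si1-N6 breaks. C3-O5 drops to a single bond, and N6-C3 rises to a double bond. O5 now has two partners, C3 and Si1, and N6 also has two, C3 and its methyl group. Across N6-C3 the product is drawn with the methyl group of N6 trans to O5 and cis to the benzene ring.

The energies are electronic, in the gas phase; each reaction energy is taken between the reactant and the product, each at its lowest located minimum; the geometries come from B3LYP-D3(BJ)/def2-SVP and stay the same at both levels. At M06-2X/def2-TZVP this step's reaction energy is 1.1 kcal/mol; at ωB97M-V/def2-TZVP it is 1.9 kcal/mol, a shift of +0.8 kcal/mol. Within the class, over 198 counted steps, the median shift is +0.9 kcal/mol and eight of ten fall between +0.5 kcal/mol and +1.4 kcal/mol; among those counted, this step lies inside that span. Given a further step of the class, the estimate of the reaction energy at ωB97M-V/def2-TZVP is the value at M06-2X/def2-TZVP plus 0.9 kcal/mol; 0.5 kcal/mol is the margin, that span's farthest reach from its median; that margin is on the change of level alone. This step by the rule: 1.1 kcal/mol plus 0.9 kcal/mol comes to 2.0 kcal/mol; the calculation at ωB97M-V/def2-TZVP has 1.9 kcal/mol, a gap of 0.1 kcal/mol, inside the margin.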